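`CC(=O)[CH2:1][C@H:3](C(F)(F)F)[O:4][C:6](C)=[O:2]>>CC(=O)/[CH:1]=[CH:3]/C(F)(F)F.C[C:6](=[O:4])[OH:2]`

`CC(=O)[CH2:1][C@H:3](c1ccccc1)[O:4][C:6](C)=[O:2]>>CC(=O)/[CH:1]=[CH:3]/c1ccccc1.C[C:6](=[O:4])[OH:2]`

As drawn, from left to right, either reaction is an ester pyrolysis (syn elimination of an acid from a carboxylic or carbonic ester).

The trifluoromethyl member and the phenyl member share the same working parts: a methyl ketone, a methylene carbon C1 next to its carbonyl, then a carbon C3 that carries an acetate ester through O4. C3 holds one hydrogen, C1, O4 and one further group. The ester carbon C6 carries O4, a methyl group and the carbonyl oxygen O2.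

In both reactions O2 takes hydrogen H1 from C1. H1-O2 forms, while H1-C1 and C3-O4 break. C1-C3 rises to a double bond, O4-C6 rises to a double bond, and C6-O2 drops to a single bond. The two ester oxygens thus swap roles: O4 ends as the carbonyl oxygen of the acid, and O2 as its hydroxyl oxygen.

The one group that is changed sits on C3. The trifluoromethyl member has a trifluoromethyl group there, and the phenyl member has a phenyl ring, attached through one of its ring carbons. C3 is itself a reacting atom: it is one end of the breaking bond to O4 and one end of the new double bond. The changed group therefore sits directly on an atom that loses a bond.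

Each reaction gives two molecules. One is acetic acid, holding C6, O4, O2 and H1. The other is an enone, drawn trans, with the ketone carbonyl on C1 and the changed group on C3 on opposite sides of the double bond.

Both members' barriers are counted from the reactant at its lowest located minimum; the geometries come from B3LYP-D3(BJ)/def2-SVP for both levels; every barrier below is an electronic energy in the gas phase; at 1.0 kcal/mol or less a gap counts as too close to call. At B3LYP-D3(BJ)/def2-SVP, the trifluoromethyl member has a barrier of 39.7 kcal/mol and the phenyl member one of 35.4 kcal/mol, a gap of 4.3 kcal/mol with the phenyl member as the lower. At ωB97M-V/def2-TZVP the calculation gives 43.2 kcal/mol for the trifluoromethyl member and 40.4 kcal/mol for the phenyl member: the two lie 2.8 kcal/mol apart, and the phenyl member has the lower barrier. From B3LYP-D3(BJ)/def2-SVP to ωB97M-V/def2-TZVP the trifluoromethyl member's barrier moves by +3.5 kcal/mol and the phenyl member's by +5.0 kcal/mol; taken as the phenyl member's barrier less the trifluoromethyl member's, the gap is -4.3 kcal/mol at B3LYP-D3(BJ)/def2-SVP and -2.8 kcal/mol at ωB97M-V/def2-TZVP, a move of 1.5 kcal/mol. Among 202 counted pairs that 216 reactions of the class form, a single barrier moves by a median of 5.0 kcal/mol, the gap of a pair by a median of 0.6 kcal/mol, signs left aside; eight of ten gaps stay within 1.2 kcal/mol; the order that is called at B3LYP-D3(BJ)/def2-SVP, in 144 pairs, stands at ωB97M-V/def2-TZVP in 130, is turned round in none and is too close to call in 14; this pair is one of those counted. Turning to a further pair of the class, the estimate of the gap at ωB97M-V/def2-TZVP is the gap at B3LYP-D3(BJ)/def2-SVP, to within 1.2 kcal/mol in eight cases of ten; a barrier by itself moves by 5.0 kcal/mol in the median, at least twice as far as a gap (0.6 kcal/mol); the 1.2 kcal/mol comes from the spread of the gaps' moves and says nothing of the error of either level. The gap of this pair moves by 1.5 kcal/mol, which lies beyond the 1.2 kcal/mol that covers eight cases of ten; the order of the two holds, with the phenyl member the lower at B3LYP-D3(BJ)/def2-SVP as at ωB97M-V/def2-TZVP.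

How often such an estimate holds was counted on some computed cases of the class; for further cases it may hold less often.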